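`c1ccc(O[C@@H:6]2[CH2:4][C:2](c3ccccc3)=[N:1]2)cc1>>c1ccc(O/[CH:6]=[N:1]\[C:2](c2ccccc2)=[CH2:4])cc1`

`c1ccc([C:2]2=[N:1][C@H:6](C3CC3)[CH2:4]2)cc1>>c1ccc([C:2](/[N:1]=[CH:6]\C2CC2)=[CH2:4])cc1`

Taken from left to right as drawn, each of the two reactions is a four-electron ring opening of a 1-azetine.

The phenoxy member bears a phenoxy group on C6 and the cyclopropyl member bears a cyclopropyl group there: this is the single change between the two structures. Each left-hand side is a four-membered ring of one nitrogen and three carbons. In that ring, N1 is joined to C2 by a double bond and to C6 by a single bond, and C4, a methylene carbon, bridges C2 and C6. C2 also bears a phenyl group, and C6 bears one hydrogen beside the changed group. Each right-hand side is an open chain running C4, C2, N1, C6, with C4 as a methylene end. The same bond changes stand in both members. C4-C6 breaks, and the ring is gone. C4-C2 rises to a double bond. N1-C6 rises to a double bond. C2-N1 drops to a single bond. On each side the changed group is bonded directly to C6, an atom whose bonds change: through its oxygen in the phenoxy member, through a carbon of its ring in the cyclopropyl member. On the left-hand side C6 links that group to N1 and C4; on the right-hand side C6 links it to N1.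

A difference of 1.0 kcal/mol or less is too close to call; above that, the lower reaction energy is the more negative or less positive one; the four reaction energies are electronic energies, computed at B3LYP-D3(BJ)/def2-SVP; the structures of reactants and products were optimised once, in the gas phase, and both media use them; right-hand side less left-hand side, taken between the reactant and the product, each at its lowest located minimum: that is either member's reaction energy. Taken in the gas phase, the reaction energy is -6.9 kcal/mol in the phenoxy member's case and -4.6 kcal/mol in the cyclopropyl member's, so that the phenoxy member lies 2.3 kcal/mol lower. In a conductor-like polarizable continuum model of acetonitrile, -5.6 kcal/mol is computed as the reaction energy of the phenoxy member, -3.8 kcal/mol as that of the cyclopropyl member; the two differ by 1.8 kcal/mol, with the phenoxy member the lower. The difference, the cyclopropyl member's reaction energy less the phenoxy member's, is itself a reaction energy: that of a formal exchange, the cyclopropyl member's reaction run forwards and the phenoxy member's run backwards. The shifts from the gas phase to the conductor-like model of acetonitrile are +1.3 kcal/mol (the phenoxy member) and +0.8 kcal/mol (the cyclopropyl member); the difference was +2.3 kcal/mol and becomes +1.8 kcal/mol: a change of 0.5 kcal/mol. From 264 reactions of this class 313 pairs were formed and counted: the median sizes are 0.9 kcal/mol for the shift of a reaction energy and 0.4 kcal/mol for the change of a difference; in eight pairs out of ten the change stays at 0.8 kcal/mol or less; a lower member is named in the gas phase in 232 pairs; in the conductor-like model of acetonitrile that member stays lower in 218, gives way in none, and the call is too close in 14; the pairs counted for the class include this pair. For a pair of the class that was not counted, the difference in the conductor-like model of acetonitrile can be put equal to the one in the gas phase, a rule that is off by 0.8 kcal/mol or less eight times out of ten; in 218 of the 232 ranked pairs the lower member stays the same; single reaction energies are shifted at least twice as much, 0.9 kcal/mol against 0.4 kcal/mol in the median; the counts compare one setting with the other and give no verdict on the continuum model. Carried over unchanged, this pair's difference would be off by 0.5 kcal/mol, within the 0.8 kcal/mol allowed; the phenoxy member stays the lower member, in the gas phase and in the conductor-like model of acetonitrile.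

How often such an estimate holds was counted on some computed cases of the class; for further cases it may hold less often.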